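The groups on the reacting atoms can be read straight off the drawing: `CO[c:7]1[cH:1][cH:5]c(=O)o[cH:9]1.CO[C:4]#[C:6]C>>CO[C:7]1=[CH:1][C@@H:5]2C(=O)O[C@H:9]1[C:6](C)=[C:4]2OC`.

The step drawn here, read from left to right, is a Diels-Alder reaction of a 2-pyrone with an alkyne.

The pyrone, `CO[c:7]1[cH:1][cH:5]c(=O)o[cH:9]1`, is a six-membered ring of five carbons and one oxygen, with a carbonyl group on the carbon beside that ring oxygen. Its reacting carbons are the run C5, C1, C7 and C9. C5 carries a hydrogen and stands next to the carbonyl carbon. C9 carries a hydrogen and stands next to the ring oxygen. C1 carries a hydrogen, and C7 carries a methoxy group, so the one substituent on this run sits on an inner position, between C1 and C9. In the alkyne, `C[C:6]#[C:4]OC`, C4 carries a methoxy group and C6 carries a methyl group; a triple bond joins these two carbons, and neither bears a hydrogen.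

The drawing pairs the ends of the two reacting parts: C5 meets C4, the carbon with the methoxy group, and C9 meets C6, the carbon with the methyl group. The new bonds are C5-C4 and C9-C6, so two bonds form in this step. Written with localised bonds, the pyrone has double bonds at C5-C1 and C7-C9 and a single bond at C1-C7. In the reaction, C5-C1 drops to a single bond, C7-C9 drops to a single bond, and C1-C7 rises to a double bond. On the alkyne side, the triple bond C4-C6 becomes a double bond. No bond breaks in the drawing.

The product, `CO[C:7]1=[CH:1][C@@H:5]2C(=O)O[C@H:9]1[C:6](C)=[C:4]2OC`, is a bridged two-ring skeleton with C5 and C9 as its bridgeheads, each still bearing its hydrogen. Three links join them: the new double bond C1-C7, with the methoxy group on C7; the double bond C4-C6, with the methoxy group on C4 and the methyl group on C6; and the ring ester, made up of the carbonyl carbon and the ring oxygen.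

Both barriers count from the separated molecules, at B3LYP-D3(BJ)/def2-SVP, with geometries and harmonic frequencies of that level, as ideal gases at 298.15 K and 1 atm each; in this class two molecules meet at the saddle point. The Gibbs free energy of activation is the electronic barrier plus the changes in zero-point energy and thermal enthalpy, plus the entropy term, which is minus the temperature times the change in entropy. This reaction's barrier: 18.3 kcal/mol in electronic energy, 32.7 kcal/mol in free energy; the correction is +14.4 kcal/mol. The entropy term alone comes to +14.1 kcal/mol: at the saddle point two molecules move as one unit, and free motion has turned into vibration. Four in five of 157 counted reactions of the class show a correction from +12.4 kcal/mol to +14.8 kcal/mol, median +13.5 kcal/mol; here it lies inside that range. Among these reactions a correction of +13.5 kcal/mol brought the electronic barrier to the one in free energy, within a margin of 1.3 kcal/mol, in at least four cases in five. This reaction's own sum, 31.8 kcal/mol, misses the computed 32.7 kcal/mol by 0.9 kcal/mol: inside the margin.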